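Look at which groups sit on the reacting atoms in this reaction: `C=C/[CH:7]=[N+:5](/C)[O-:3].[CH2:4]=[O:8]>>C=C[C@H:7]1[N:5](C)[O:3][CH2:4][O:8]1`. What do you see on the left? C7 carries one hydrogen and a vinyl group, and a double bond joins it to N5. N5 carries a methyl group and O3, and as drawn N5 bears a formal plus charge and O3 a formal minus charge. That makes the first partner a nitrone, with the chain C7, N5, O3 as its working part. The second partner is formaldehyde: C4 carries two hydrogens and a double bond to O8.

And on the right? You find a ring of five atoms, running from C7 to N5, O3, C4, O8 and back to C7. Now read off the bonds. C7-O8 forms, and O3-C4 forms, so each end of the nitrone chain is tied to one end of the carbonyl group. Note the pairing: carbon C7 goes to oxygen O8, and oxygen O3 goes to carbon C4. C7-N5 drops to a single bond, and so does O8-C4. N5-O3 is drawn as a single bond on both sides of the arrow.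

What becomes of the formal charges? The product as drawn has none: N5 is a neutral nitrogen with three single bonds, to C7, O3 and the methyl carbon. C7 now holds four different substituents, namely hydrogen, the vinyl group, N5 and O8. C4 has become a methylene group between O3 and O8. The vinyl group stays on C7 with its double bond as drawn, and the methyl group stays on N5. At the saddle point the reacting atoms form a ring of five atoms. So how high is that pass?

Each number in a solvent rests on single points at the gas-phase geometries, in electronic energy at B3LYP-D3(BJ)/def2-SVP, and is set against the gas phase; the barrier is counted from the complex of the two partners; up to 0.5 kcal/mol counts as about the same. The calculation gives this step a barrier of 14.3 kcal/mol in the gas phase. With the conductor-like model, acetonitrile raises the barrier by 0.1 kcal/mol; toluene leaves it unchanged to the tenth of a kcal/mol: both count as about the same as in the gas phase. With SMD, acetonitrile lowers the barrier by 0.3 kcal/mol; toluene leaves it unchanged to the tenth of a kcal/mol: both count as about the same as in the gas phase. For each solvent the two continuum models, the conductor-like one and SMD, give barriers within 0.5 kcal/mol of each other. By charge is meant the IAO charge. The labelled atoms are C7, N5 and O3 of the nitrone with C4 and O8 of formaldehyde, and at them C7-O8 and O3-C4 form and C7-N5 and O8-C4 drop to single bonds. The labelled atoms bear 0.20 e less charge, whatever its sign, at the transition state than at the reactant end of the path. Take 100 steps computed alike whose labelled atoms bear over 0.10 e less charge, signs aside, at the transition state: acetonitrile in the conductor-like model lowers the barrier in 31 of them, leaves it about the same in 35 and raises it in 34; this step is among the 35 with about the same barrier; in SMD acetonitrile leaves this step's barrier about the same.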